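Five reacting atoms make up the ring in which the bonds change at the saddle point, and the drawn reaction names them: `CC[C:1]#[N+:7][O-:2].COC(=O)[C:5]#[C:8]C(F)(F)F>>CC[c:1]1[n:7][o:2][c:8](C(F)(F)F)[c:5]1C(=O)OC`.

As drawn, from left to right, this step is a 1,3-dipolar cycloaddition of a nitrile oxide to an alkyne.

What is the nitrile oxide as drawn? It is a chain of three atoms, C1, N7 and O2. C1 is joined to N7 by a triple bond, and N7 is joined to O2 by a single bond. N7 bears a formal positive charge and O2 a formal negative charge. C1 carries one substituent, an ethyl group.

What is the alkyne as drawn? Its triple bond is C5-C8, and neither end bears a hydrogen. C5 carries the ester group, attached through the carbonyl carbon, and the ester ends in a methoxy group. C8 carries the trifluoromethyl group. The two ends of the triple bond are therefore different.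

Which atoms of the two molecules become joined? Two bonds form. C1-C5 forms between the carbon end of the nitrile oxide and the alkyne carbon with the ester group. O2-C8 forms between the oxygen end and the alkyne carbon with the trifluoromethyl group. No bond breaks in the drawing.

What becomes of the bonds already present? C1-N7 and C5-C8, each drawn triple in its reactant, are bonds of the new ring in the product. N7-O2 is a ring bond there too.

What is new in the product? It is a neutral ring of five atoms, closed by the two new bonds, and the carbon with the ester group stands between the carbons with the ethyl and trifluoromethyl groups. Nitrogen and oxygen carry no substituent.

B3LYP-D3(BJ)/def2-SVP, gas phase, for energies, geometries and harmonic frequencies alike; in this class two molecules meet at the saddle point, and both barriers count from the separated molecules.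

Zero-point energy is what a molecule's vibrations keep at absolute zero; a barrier takes in its change from starting point to saddle point.

4.4 kcal/mol in electronic energy, 5.0 kcal/mol with zero-point energy: a correction of +0.6 kcal/mol.

118 reactions of the class are counted: their median correction is +0.6 kcal/mol, and four of five run from +0.3 kcal/mol to +1.0 kcal/mol.

Adding 0.6 kcal/mol to the electronic barrier of each of these reactions gave the one with zero-point energy to within 0.4 kcal/mol in at least four cases in five: the margin to keep.

Here: 4.4 kcal/mol plus 0.6 kcal/mol makes 5.0 kcal/mol, against 5.0 kcal/mol computed: 0.0 kcal/mol apart, inside the margin.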